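Look at the reacting atoms, everyone, and at what sits on them. In `C[N-:6][N+:7]#[C:3]C(F)(F)F` a methyl group stands on N6, which has a formal negative charge. Its neighbour N7 has a formal positive charge and a triple bond to C3, and C3 bears the trifluoromethyl group. The partner, `C1C[C:5](=[O:9])CCO1`, is a six-membered ring with an oxygen atom in it, and the carbonyl group C5 and O9 has a methylene group of that ring on either side. Written out, the step is `C[N-:6][N+:7]#[C:3]C(F)(F)F.C1C[C:5](=[O:9])CCO1>>C[N:6]1[N:7]=[C:3](C(F)(F)F)[O:9][C:5]12CCOCC2`.

The step drawn here, read from left to right, is a 1,3-dipolar cycloaddition of a nitrile imine to a carbonyl group.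

What has to change? Two bonds form, C3-O9 and N6-C5, while C3-N7 goes from a triple to a double bond and O9-C5 drops to a single bond. At the saddle point the reacting atoms form a ring of five atoms. That saddle point and the minima on both sides were optimised at B3LYP-D3(BJ)/def2-SVP, and each of the other levels you will meet is a single point on those structures. So two questions are open. How high is the barrier at each level, and how far does the number differ from level to level?

Before any energy, the convention: unless something else is named, an energy here is an electronic energy at B3LYP-D3(BJ)/def2-SVP in the gas phase, and a barrier is counted from the separated molecules.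

Start with the level that produced the structures. The calculation gives a barrier in electronic energy above the separated molecules at B3LYP-D3(BJ)/def2-SVP in the gas phase that comes to 5.1 kcal/mol. For the whole step you get a -53.1 kcal/mol reaction energy in electronic energy between the separate, relaxed molecules of the two sides at B3LYP-D3(BJ)/def2-SVP in the gas phase.

Now keep the structures and change the level. What does B3LYP/6-31G(d) make of them? You find a barrier in electronic energy above the separated molecules at B3LYP/6-31G(d)//B3LYP-D3(BJ)/def2-SVP in the gas phase that comes to 11.5 kcal/mol. The whole step comes out as a -45.1 kcal/mol reaction energy in electronic energy between the separate, relaxed molecules of the two sides at B3LYP/6-31G(d)//B3LYP-D3(BJ)/def2-SVP in the gas phase. Against the starting point, set against B3LYP-D3(BJ)/def2-SVP, B3LYP/6-31G(d)//B3LYP-D3(BJ)/def2-SVP raises the barrier, counted from the separated molecules, by 6.4 kcal/mol, both in electronic energy in the gas phase.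

Next, another functional on the original basis set: what about PBE0-D3(BJ)/def2-SVP? Here the step has a barrier in electronic energy above the separated molecules at PBE0-D3(BJ)/def2-SVP//B3LYP-D3(BJ)/def2-SVP in the gas phase that comes to 5.3 kcal/mol. Its overall energy change is a -61.4 kcal/mol reaction energy in electronic energy between the separate, relaxed molecules of the two sides at PBE0-D3(BJ)/def2-SVP//B3LYP-D3(BJ)/def2-SVP in the gas phase. As for the shift, set against B3LYP-D3(BJ)/def2-SVP, PBE0-D3(BJ)/def2-SVP//B3LYP-D3(BJ)/def2-SVP moves the barrier, counted from the separated molecules, by 0.2 kcal/mol, which counts as about the same, both in electronic energy in the gas phase.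

Two levels remain, and you take them one at a time. Try ωB97M-V/def2-TZVP. The same saddle point now stands at a barrier in electronic energy above the separated molecules at ωB97M-V/def2-TZVP//B3LYP-D3(BJ)/def2-SVP in the gas phase that comes to 9.4 kcal/mol. Across the step you read a -58.4 kcal/mol reaction energy in electronic energy between the separate, relaxed molecules of the two sides at ωB97M-V/def2-TZVP//B3LYP-D3(BJ)/def2-SVP in the gas phase. Once again, set against B3LYP-D3(BJ)/def2-SVP, ωB97M-V/def2-TZVP//B3LYP-D3(BJ)/def2-SVP raises the barrier, counted from the separated molecules, by 4.3 kcal/mol, both in electronic energy in the gas phase.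

And ωB97X-D/6-311+G(d,p)? Its answer is a barrier in electronic energy above the separated molecules at ωB97X-D/6-311+G(d,p)//B3LYP-D3(BJ)/def2-SVP in the gas phase that comes to 10.6 kcal/mol. Beside it stands a -55.8 kcal/mol reaction energy in electronic energy between the separate, relaxed molecules of the two sides at ωB97X-D/6-311+G(d,p)//B3LYP-D3(BJ)/def2-SVP in the gas phase. For this last one, set against B3LYP-D3(BJ)/def2-SVP, ωB97X-D/6-311+G(d,p)//B3LYP-D3(BJ)/def2-SVP raises the barrier, counted from the separated molecules, by 5.5 kcal/mol, both in electronic energy in the gas phase.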